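On the left of `CCC[C@@H](C)[CH:1]=[O+:5][BH3-:3]>>CCC[C@@H](C)[CH2:1][O:5][BH2:3]`, C1 carries one hydrogen and is bonded to a branched carbon that bears a methyl group and a propyl chain, while O5 is bonded to both C1 and B3. As drawn, from left to right, this step is a hydride shift from boron to carbon in the Lewis adduct of a borane and a carbonyl compound. The left-hand molecule is an aldehyde bound through its oxygen to a borane. C1 is double-bonded to O5, which carries a formal plus charge, and B3 carries a formal minus charge and three hydrogens, one of them H3. The right-hand molecule is neutral, with no formal charges, and its boron holds two hydrogens. The new bond is H3-C1, and the bond that is gone is B3-H3: H3 passes from boron to carbon. C1-O5 drops to a single bond. C1 now carries two hydrogens, and O5 is singly bonded to C1 and to B3. One set of geometries, optimised at B3LYP-D3(BJ)/def2-SVP, serves both levels; a reaction energy is the difference between the reactant and the product, each at its lowest located minimum; the comparison is of electronic energies in the gas phase. The reaction energy of this step is -36.9 kcal/mol at B3LYP-D3(BJ)/def2-SVP, -35.4 kcal/mol at B3LYP-D3(BJ)/def2-TZVP; the shift is +1.5 kcal/mol. Among the 253 steps counted for this class, the median shift is +1.1 kcal/mol, with eight of ten between +0.3 kcal/mol and +1.5 kcal/mol; among those counted, this step lies at the upper end of that span. With a further step of this class in hand, add 1.1 kcal/mol to its reaction energy at B3LYP-D3(BJ)/def2-SVP to estimate the one at B3LYP-D3(BJ)/def2-TZVP, usually to within 0.8 kcal/mol, as far as that span reaches from the median; it is the shift's spread that the margin measures: how near either level comes to the true value is another matter. For this step the rule yields -36.9 kcal/mol plus 1.1 kcal/mol, that is -35.8 kcal/mol, against -35.4 kcal/mol at B3LYP-D3(BJ)/def2-TZVP, a gap of 0.4 kcal/mol, inside the margin.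

How often such an estimate holds was counted on some computed cases of the class; for further cases it may hold less often.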